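How do I read this step from its structures, and how high is its barrier?

Look at what the drawing places on and next to the reacting atoms in `CC(=O)N[C@H]1C[C@@H:6]2[CH:8]=[N:7][C@H:5]1[N:9]=[N:3]2>>CC(=O)N[C@H]1C[CH:6]=[CH:8][N:7]=[CH:5]1.[N:3]#[N:9]`. The step drawn here, read from left to right, is a retro-Diels-Alder loss of dinitrogen from the bicyclic adduct of an azine and an alkene.

In `CC(=O)N[C@H]1C[C@@H:6]2[CH:8]=[N:7][C@H:5]1[N:9]=[N:3]2`, C5 and C6 are the two bridgeheads, and each bears one hydrogen. Three bridges of two atoms each join them, so every ring of the bicycle has six atoms. One bridge is the pair N9 and N3, joined by a double bond, with N9 on C5 and N3 on C6. Another is the pair N7 and C8, also joined by a double bond, with N7 on C5 and C8 on C6; C8 bears one hydrogen. C5 therefore carries two nitrogens, N7 and N9. The remaining bridge holds two saturated carbons: a methylene group on C6 and, on C5, a ring carbon that bears one hydrogen and an acetamido group. The amide nitrogen of that group has its own hydrogen and is bonded to an acetyl carbonyl carbon. The acetamido group thus sits next to C5, and the methylene group sits next to C6.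

Two bonds break, C6-N3 and N9-C5, and N3-N9 rises to a triple bond, which gives `N#N`. In the same step, C6-C8 and C5-N7 each rise to a double bond, and N7-C8 drops to a single bond. The product `CC(=O)N[C@@H]1[CH:5]=[N:7][CH:8]=[CH:6]C1` is one six-membered ring of five carbons and N7, and along the chain C6, C8, N7, C5 the bonds now run double, single, double. The reactant is drawn with three stereocentres, C5, C6 and the acetamido carbon; the product keeps the acetamido carbon as its one stereocentre.

In this class one molecule passes through the saddle point; level, geometries and harmonic frequencies: B3LYP-D3(BJ)/def2-SVP; an ideal gas, 298.15 K, 1 atm; barriers count from the reactant at its lowest located minimum. Added here are the changes in zero-point energy and thermal enthalpy and the entropy term, which is minus the temperature times the change in entropy. 7.4 kcal/mol in electronic energy, 5.2 kcal/mol in free energy: a correction of -2.2 kcal/mol. One molecule keeps its translation and nearly all its rotation: the entropy term alone comes to -0.5 kcal/mol. 214 reactions counted for the class: a median correction of -2.2 kcal/mol, four in five between -2.4 kcal/mol and -1.9 kcal/mol; here it lies inside that range. Among these reactions a correction of -2.2 kcal/mol brought the electronic barrier to the one in free energy, within a margin of 0.3 kcal/mol, in at least four cases in five. 7.4 kcal/mol less 2.2 kcal/mol leaves 5.2 kcal/mol; computed: 5.2 kcal/mol; the gap, 0.0 kcal/mol, lies inside the margin.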